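What exactly changes, atom by atom, when this chlorinated bicycle comes apart?

The groups at the reacting atoms can be read off the drawing: `O=[N+]([O-])c1ccc([C:9]2=[CH:4][C@H:5]3[O:8][C:7](=O)[C@:11]2(Cl)[CH:3]=[CH:6]3)cc1>>O=[C:7]=[O:8].O=[N+]([O-])c1ccc(-[c:9]2[c:11](Cl)[cH:3][cH:6][cH:5][cH:4]2)cc1`.

The step drawn here, read from left to right, is a retro-Diels-Alder loss of carbon dioxide from the bicyclic adduct of a 2-pyrone and an alkyne.

Take the left side slowly. It is a single molecule, a bicyclic lactone with two bridgehead carbons, C11 and C5. C11 carries the chlorine, and C5 carries a hydrogen. The carbon next to C11 in the alkene bridge is C9, and it bears the para-nitrophenyl group. The lactone bridge is short: O8 is bonded to C5, and the carbonyl carbon C7 is bonded to C11, with its carbonyl oxygen beside O8.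

The right side holds two molecules. One is carbon dioxide, made of C7, O8 and that carbonyl oxygen. The other is a biaryl, whose chlorinated benzene ring is made of the carbons C9, C11, C3, C6, C5 and C4, with the chlorine ortho to the nitrophenyl group.

Two bonds break, C11-C7 and C5-O8, and with them the lactone bridge is gone from the bicycle. The product side has no new bond between atoms that were apart on the left. The change in the remaining bonds is one of order. O8-C7 rises to a double bond in the carbon dioxide. C11-C3, C11-C9, C6-C5 and C5-C4, single on the left, gain double-bond character in the benzene ring. C3-C6 and C9-C4, double on the left, end as ring bonds of that benzene.

The class is one in which one molecule becomes two; energies, geometries and harmonic frequencies alike come from B3LYP-D3(BJ)/def2-SVP, gas phase; for both reaction energies the reactant side's energy is taken off the product side's: a difference between the separate, relaxed molecules of the two sides; free energies are for ideal gases at 298.15 K, each species at 1 atm.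

This step has an electronic reaction energy of -52.0 kcal/mol; in free energy it stands at -65.2 kcal/mol: a correction of -13.2 kcal/mol.

The entropy term alone comes to -12.6 kcal/mol: two molecules move and turn freely where one did, and what was vibration is now free motion; the rest of the correction, -0.6 kcal/mol, is zero-point energy and thermal enthalpy.

Across all classes, over 8,144 computed steps in which one molecule becomes two (none larger than 24 non-hydrogen atoms), the correction has a median of -15.1 kcal/mol, and four in five lie between -17.1 kcal/mol and -13.3 kcal/mol; where no class is known, take 15.1 kcal/mol off the electronic reaction energy and keep a margin of 2.0 kcal/mol. The margin is too narrow for some kinds of splitting, though, which take off about 18 kcal/mol.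

For the 367 steps counted in this class alone the correction has a median of -13.5 kcal/mol and spans -14.4 kcal/mol to -12.9 kcal/mol in four cases of five; the step told here stands inside that range.

The reaction energy in free energy of a further step of this class is estimated by its electronic reaction energy less 13.5 kcal/mol, the margin being 0.9 kcal/mol, as far as that range reaches from the median; the margins told here describe the correction's spread, not the reaction energy's accuracy.

For this step the coarser estimate is -67.1 kcal/mol, the computed value -65.2 kcal/mol: 1.9 kcal/mol away, inside the coarser rule's margin of 2.0 kcal/mol.

The class's rule, worked likewise: -52.0 kcal/mol less 13.5 kcal/mol gives -65.5 kcal/mol, 0.3 kcal/mol from the computed -65.2 kcal/mol, inside the class's margin of 0.9 kcal/mol; of the two the class's rule lands nearer.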